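Start with the groups on the reacting atoms, as you see them in this drawing: `C[SiH:4](C)[C:7](c1cccc(Cl)c1)=[O:3]>>C[SiH:4](C)[O:3][C:7]c1cccc(Cl)c1`. Si4 carries two methyl groups and one hydrogen, and C7 carries a phenyl ring with a chlorine at the meta position. The step drawn here, read from left to right, is a 1,2-shift of silicon from carbon to oxygen in an acylsilane. What do you have on the left? A neutral carbonyl compound whose carbon, C7, has three neighbours: O3 by a double bond, Si4 by a single bond, and a ring carbon by a single bond. O3 is terminal there, bonded to C7 alone. What do you have on the right? A carbene: C7 has two neighbours, O3 and the ring carbon, and no hydrogen, while O3 stands between C7 and Si4 as a silyl ether oxygen. How many partners does Si4 have on each side? Four: the two methyl carbons, the hydrogen, and C7 on the left or O3 on the right. Which bond is new on the product side? Si4-O3 forms. Which one is gone? Si4-C7 breaks. And the link between carbon and oxygen? C7-O3 drops to a single bond. By reaction energy is meant the difference between the reactant and the product, each at its lowest located minimum; the geometries come from B3LYP-D3(BJ)/def2-SVP and stay the same at both levels; the energies are electronic, in the gas phase. This step's reaction energy reads 30.8 kcal/mol at B3LYP-D3(BJ)/def2-SVP and 27.1 kcal/mol at B3LYP-D3(BJ)/def2-TZVP: a shift of -3.7 kcal/mol. Over 105 counted steps of this class, the median shift is -3.7 kcal/mol, with eight of ten between -4.2 kcal/mol and -3.3 kcal/mol; this step, one of those counted, lies inside that span. With a further step of this class in hand, the estimate of the reaction energy at B3LYP-D3(BJ)/def2-TZVP is the value at B3LYP-D3(BJ)/def2-SVP less 3.7 kcal/mol; the margin is 0.5 kcal/mol, that span's farthest reach from its median; the margin is on the shift between the two levels alone, not on how accurate either level is. Worked on this step, 30.8 kcal/mol less 3.7 kcal/mol makes 27.1 kcal/mol: the value at B3LYP-D3(BJ)/def2-TZVP, to the tenth.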